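`C[C:9](=[O:5])/[CH:3]=[CH:6]\[O:8][C:1](=O)c1ccc(C#N)cc1`

The groups at the reacting atoms can be read off the drawing: C9 bears a methyl group and a doubly bonded oxygen, O5; C3 and C6 each bear one hydrogen; and C6 also bears an oxygen, O8, that carries the acyl carbon C1, in `C[C:9](=[O:5])/[CH:3]=[CH:6]\[O:8][C:1](=O)c1ccc(C#N)cc1>>C/[C:9]([O:5][C:1](=O)c1ccc(C#N)cc1)=[CH:3]/[CH:6]=[O:8]`. As drawn, from left to right, this step is a 1,5-shift of an acyl group between the two oxygens of an enol ester of a 1,3-dicarbonyl compound. The reactant `C[C:9](=[O:5])/[CH:3]=[CH:6]\[O:8][C:1](=O)c1ccc(C#N)cc1` is a methyl ketone at one end of the chain C9, C3, C6, with the ester oxygen O8 at the other end. C3 and C6 are joined by a double bond, and across that bond C9 and O8 stand cis as drawn. C1 is the carbonyl carbon of the ester. Besides O8 it bears its own doubly bonded oxygen, which stands on none of the lists of changing bonds, and a benzene ring with a cyano group para to C1. That acyl group is the same on both sides of the arrow. At C1, the O5-C1 bond forms and the O8-C1 bond breaks, in the same step. Along the chain, O5-C9 drops to a single bond, C9-C3 rises to a double bond, C3-C6 drops to a single bond, and C6-O8 rises to a double bond. The product `C/[C:9](=[CH:3]/[CH:6]=[O:8])[O:5][C:1](=O)c1ccc(C#N)cc1` is an aldehyde at C6, with the acyl group on O5, and across its new C9-C3 double bond O5 and C6 stand cis as drawn. The geometries come from B3LYP-D3(BJ)/def2-SVP; the barriers, electronic energies in the gas phase, count from the reactant at its lowest located minimum. The barrier of this step: 22.0 kcal/mol at M06-2X/def2-TZVP; 19.3 kcal/mol at ωB97M-V/def2-TZVP; the move, -2.7 kcal/mol. In its class, 208 steps computed alike, the same change comes to -2.2 kcal/mol in the median and to between -2.6 kcal/mol and -1.7 kcal/mol in eight of ten: this step lies under the lower end of that span. For a next step of this class computed alike: add the class's median to the barrier at M06-2X/def2-TZVP and allow for 0.5 kcal/mol: in eight of ten or more of these steps the sum lay that near the barrier at ωB97M-V/def2-TZVP. For this step too the sum came within the allowance: 19.8 kcal/mol, 0.5 kcal/mol from its barrier at ωB97M-V/def2-TZVP; that allowance is the span's longer side: a step can lie beyond the nearer end of the span and within the allowance; with nothing added the two barriers lie 2.7 kcal/mol apart; this step is itself among the 208 steps counted.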